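`c1ccc(-[c:2]2nc[cH:8][n:4][n:9]2)cc1.C[C:5]#[C:1]Br`

A phenyl group sits on C2 of the triazine and a hydrogen atom on C8, and in the alkyne a bromine atom sits on C1 and a methyl group on C5: `c1ccc(-[c:2]2nc[cH:8][n:4][n:9]2)cc1.C[C:5]#[C:1]Br>>C[c:5]1[cH:8]cn[c:2](-c2ccccc2)[c:1]1Br.[N:4]#[N:9]`. As drawn, from left to right, this step is a Diels-Alder reaction of a triazine or pyridazine with an alkyne in which dinitrogen leaves in the same kinetic step. From the saddle point the path followed at this level leads down to the aromatic ring and dinitrogen and passes the bicyclic adduct's geometry without stopping at a minimum. The triazine `c1ccc(-[c:2]2nc[cH:8][n:4][n:9]2)cc1` is a six-membered ring of three carbons and three nitrogens. Within it, C2 is bonded to N9 and to an unlabelled ring nitrogen, and C8 is bonded to N4 and to an unlabelled ring carbon that bears hydrogen. N9 and N4 are bonded to each other, and the two unlabelled atoms are bonded to each other. The partner `C[C:5]#[C:1]Br` is a three-carbon alkyne in which C1 and C5 share the triple bond. On the product side stand `C[c:5]1[cH:8]cn[c:2](-c2ccccc2)[c:1]1Br`, a pyridine, and `[N:4]#[N:9]`, dinitrogen. C2-C1 forms and C8-C5 forms: two new carbon-carbon bonds, each joining a triazine carbon to an alkyne carbon. C2-N9 breaks and N4-C8 breaks: each of these two bonds joins a ring carbon to one of the two adjacent nitrogens. N4 and N9 make up the dinitrogen, drawn with a triple bond between them. The pyridine ring runs through C2, C1, C5, C8 and the two unlabelled atoms, and the nitrogen among these is its one ring nitrogen. In the pyridine, the bromine-bearing C1 is the neighbour of the phenyl-bearing C2, and the methyl-bearing C5 is the neighbour of C8. By reaction energy is meant the difference between the separate, relaxed molecules of the two sides; one set of geometries, optimised at B3LYP-D3(BJ)/def2-SVP, serves both levels; the energies are electronic, in the gas phase. From B3LYP/def2-SVP to B3LYP-D3(BJ)/def2-SVP this step's reaction energy goes from -90.1 kcal/mol to -96.4 kcal/mol: a shift of -6.3 kcal/mol. Over 156 counted steps of this class, the median shift is -3.9 kcal/mol, with eight of ten between -5.6 kcal/mol and -2.8 kcal/mol; this step is among those counted and lies under that span. For a further step in this class, the reaction energy at B3LYP-D3(BJ)/def2-SVP is estimated as the one at B3LYP/def2-SVP less 3.9 kcal/mol, usually to within 1.7 kcal/mol, that span's farthest reach from its median; it is the shift's spread that the margin measures: how near either level comes to the true value is another matter. For this step the rule yields -90.1 kcal/mol less 3.9 kcal/mol, that is -94.0 kcal/mol; the value computed at B3LYP-D3(BJ)/def2-SVP is -96.4 kcal/mol, 2.4 kcal/mol away, outside the margin.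

How often such an estimate holds was counted on some computed cases of the class; for further cases it may hold less often.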